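`[H]/N=C(/C)[N:2]([OH:1])[C:5](=C)[CH3:9]`

Let us start with the bookkeeping, and you can check each entry against the drawing. Three bonds are rewritten in this step: C9-H1 forms, C9-C5 breaks, and O1-H1 breaks. The reactant is `[H]/N=C(/C)[N:2]([OH:1])[C:5](=C)[CH3:9]`. Look at what sits on N2: the hydroxyl group made of O1 and H1, and the carbon C5, which carries a methylene end by a double bond and the methyl carbon C9 by a single bond. The products are `[H]/N=C(/C)[N+:2]([O-:1])=[C:5]=C` and methane, `[CH4:9]`. So the methyl group leaves C5 and takes the hydroxyl hydrogen with it. What remains has a formal negative charge on O1, a formal positive charge on N2, and C5 drawn with two double bonds, one to N2 and one to the methylene end.

How do the reacting atoms reach one another? Trace the chain in the drawing: H1, O1, N2, C5, C9. C9 and H1 are its two ends, so joining them closes a ring, and in the transition state the reacting atoms form a ring of five.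

Now you can put the open questions. Where along the path does the transition state lie? How high is it? Do the hydrogen's old bond and its new bond change in step with each other? And is there any pause on the way, or is it one continuous event?

You need two conventions to follow the path. For the energies, the level is B3LYP-D3(BJ)/def2-SVP in the gas phase and the energies are given in electronic energy, unless something else is named; a barrier is counted from the minimum at the reactant end of the path. For the bonds, the bond orders are of Wiberg's kind, in the IAO basis and the charges are IAO charges.

Take the last question at once: the path has a single stage.

Now walk the path from the reactant end. At the start of the stretch, look at how close H1 stands to C9, and at the length of the bond that holds the methyl group on C5. The calculation finds that 4% into the stretch of the path in which the bonds change, the electronic energy at B3LYP-D3(BJ)/def2-SVP in the gas phase stands at 23.3 kcal/mol above the minimum at the reactant end of the path; C9-H1 is 1.93 Å long (bond order 0.04), C9-C5 is 1.74 Å long (0.94), O1-H1 is 0.96 Å long (0.81).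

What do you watch next? Keep your eye on H1, which sits between O1 and C9, and on the distance between C9 and C5. Where is the top? The calculation finds that the transition state comes at 57% of the stretch of the path in which the bonds change. Take the same three bonds there: 57% into the stretch of the path in which the bonds change, the electronic energy at B3LYP-D3(BJ)/def2-SVP in the gas phase stands at 73.4 kcal/mol above the minimum at the reactant end of the path; C9-H1 is 1.32 Å long (bond order 0.51), C9-C5 is 2.17 Å long (0.36), O1-H1 is 1.31 Å long (0.38).

What about the hydrogen's two partners? According to the calculation, at the transition state, O1-H1 and C9-H1 are about equally far along. And where does the saddle point stand on the whole? Here judged by how far the bond changes have come, the transition state is central.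

That leaves the height. Along this path the calculation gives a barrier of 73.4 kcal/mol in electronic energy above the minimum at the reactant end of the path at B3LYP-D3(BJ)/def2-SVP in the gas phase. A second energy evaluation on the same geometries gives a barrier of 77.3 kcal/mol in electronic energy above the minimum at the reactant end of the path at ωB97M-V/def2-TZVP//B3LYP-D3(BJ)/def2-SVP in the gas phase.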